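The bonds to be made and broken, atom label by atom label, all stand in `CCC[C:2]#[N+:5][S-:1].[CH2:8]=[CH2:7]>>CCC[C:2]1=[N:5][S:1][CH2:7][CH2:8]1`. The step drawn here, read from left to right, is a 1,3-dipolar cycloaddition of a nitrile sulfide to an alkene.

Take the left-hand molecule. A straight propyl chain is joined to C2, C2 is joined to N5 by a triple bond, and N5 is joined to the terminal sulfur S1 by a single bond. As drawn, N5 carries a formal positive charge and S1 a formal negative charge, and the molecule as a whole is neutral. The right-hand molecule is ethene: two methylene carbons, C7 and C8, joined by a double bond, with two hydrogens on each and no other group on either. So the substituent count on the alkene is easy: there is none to keep track of.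

Two bonds form. C2-C8 is a new bond between the carbon of the nitrile sulfide and one methylene end of ethene. S1-C7 is a new bond between the terminal sulfur and the other methylene end. C8-C7 drops to a single bond. C2-N5 is drawn as a triple bond on the left and as a double bond on the right. The single bond between N5 and S1 is drawn the same on both sides, the propyl chain is drawn unchanged, and no hydrogen moves. Every atom of both molecules ends up in the one product, with no by-product to remove.

What is new in the product is a five-membered ring, closed through the two new bonds and carrying the propyl chain on C2. Both formal charges are gone from the drawing: N5 is a neutral ring nitrogen and S1 a neutral ring sulfur bearing two single bonds.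

In this class two molecules meet at the saddle point; level, geometries and harmonic frequencies: B3LYP-D3(BJ)/def2-SVP, gas phase; both barriers count from the separated molecules. Vibrations keep half a quantum each even at absolute zero: the zero-point energy; its change on the way to the saddle point goes into the barrier. 4.1 kcal/mol in electronic energy, 5.3 kcal/mol with zero-point energy: a correction of +1.2 kcal/mol. 491 reactions counted for the class: a median correction of +1.0 kcal/mol, four in five between +0.7 kcal/mol and +1.3 kcal/mol. A margin of 0.3 kcal/mol around the electronic barrier plus 1.0 kcal/mol took in at least four in five of these reactions: keep it for a further reaction. Here: 4.1 kcal/mol plus 1.0 kcal/mol makes 5.1 kcal/mol, against 5.3 kcal/mol computed: 0.2 kcal/mol apart, inside the margin.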